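`C[C@@H:1]1[CH2:5][C:4](c2c(F)c(F)c(F)c(F)c2F)=[N:2]1`

C5-C1 has to break. C5-C4 rises to a double bond, N2-C1 rises to a double bond, and C4-N2 drops to a single bond. No atom picks up a new partner in this reaction. The starting material is a four-membered ring holding one nitrogen, with a methyl group on one ring carbon next to that nitrogen, and the product is an open chain. With the pentafluorophenyl group on the ring, the reaction is `C[C@@H:1]1[CH2:5][C:4](c2c(F)c(F)c(F)c(F)c2F)=[N:2]1>>C/[CH:1]=[N:2]\[C:4](c1c(F)c(F)c(F)c(F)c1F)=[CH2:5]`. What I want to know before planning around a ring like this: how high is the climb to open it, and does the group on C4 move that height?

Only that group changes from one compound to the next. C4 is the ring atom doubly bonded to N2, and it stands across the ring from C1, the carbon with the methyl group. C5 is the ring methylene between C4 and C1. The four compounds are `C[C@@H:1]1[CH2:5][C:4](c2c(F)c(F)c(F)c(F)c2F)=[N:2]1` with pentafluorophenyl, `C[C@@H:1]1[CH2:5][C:4](C(=O)N(C)C)=[N:2]1` with dimethylcarbamoyl, `C[C@@H:1]1[CH2:5][C:4]([Si](C)(C)C)=[N:2]1` with trimethylsilyl and `CC(=O)[C:4]1=[N:2][C@H:1](C)[CH2:5]1` with acetyl. Sorted by the atom that touches C4, they fall into three sets. Dimethylcarbamoyl and acetyl both attach through a carbonyl carbon, which carries a nitrogen in the first and a methyl in the second. Pentafluorophenyl attaches through a carbon of a six-membered ring with a fluorine on each of the other five ring carbons. Trimethylsilyl attaches through silicon.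

All of that comes from the drawings; the height of the climb needs the calculation. Barriers are counted from the reactant at its lowest located minimum; unless something else is named they are given in electronic energy, in the gas phase, at ωB97M-V/def2-TZVP//B3LYP-D3(BJ)/def2-SVP. Does the group on C4 move the barrier? In rising order of the barrier in electronic energy above the reactant at its lowest located minimum at ωB97M-V/def2-TZVP//B3LYP-D3(BJ)/def2-SVP in the gas phase: the dimethylcarbamoyl member, 41.0 kcal/mol, and the trimethylsilyl member, 41.0 kcal/mol, and the acetyl member, 41.2 kcal/mol, and the pentafluorophenyl member, 41.7 kcal/mol, about the same. Over the four compounds the calculation finds a range of 0.7 kcal/mol between the lowest and the highest value of the barrier in electronic energy above the reactant at its lowest located minimum at ωB97M-V/def2-TZVP//B3LYP-D3(BJ)/def2-SVP in the gas phase in the series.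

Next question: does the energy of the ring opening itself shift from group to group? The pentafluorophenyl compound opens with a reaction energy for the pentafluorophenyl member of -0.2 kcal/mol in electronic energy between the separate, relaxed molecules of the two sides at ωB97M-V/def2-TZVP//B3LYP-D3(BJ)/def2-SVP in the gas phase. With the dimethylcarbamoyl group in place, the calculation has a reaction energy for the dimethylcarbamoyl member of -1.1 kcal/mol in electronic energy between the separate, relaxed molecules of the two sides at ωB97M-V/def2-TZVP//B3LYP-D3(BJ)/def2-SVP in the gas phase. The trimethylsilyl compound comes out with a reaction energy for the trimethylsilyl member of -4.3 kcal/mol in electronic energy between the separate, relaxed molecules of the two sides at ωB97M-V/def2-TZVP//B3LYP-D3(BJ)/def2-SVP in the gas phase. The acetyl compound shows a reaction energy for the acetyl member of -1.3 kcal/mol in electronic energy between the separate, relaxed molecules of the two sides at ωB97M-V/def2-TZVP//B3LYP-D3(BJ)/def2-SVP in the gas phase.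

Now the bond that breaks. The charges are IAO charges and the bond orders are of Wiberg's kind, in the IAO basis, at B3LYP-D3(BJ)/def2-SVP. The transition state is central in all four members. How far has C5-C1 gone at that point? C5-C1 has covered 47% of the way to its product bond order at the transition state of the pentafluorophenyl member, and C5-C1 has covered 46% of the way to its product bond order at the transition state of the dimethylcarbamoyl member. For the other two groups, C5-C1 has covered 44% of the way to its product bond order at the transition state of the trimethylsilyl member, and C5-C1 has covered 47% of the way to its product bond order at the transition state of the acetyl member.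

And the distance itself? The optimised structures have C5-C1 at 2.16 Å at the transition state of the pentafluorophenyl member and C5-C1 at 2.16 Å at the transition state of the dimethylcarbamoyl member. The remaining two have C5-C1 at 2.14 Å at the transition state of the trimethylsilyl member and C5-C1 at 2.16 Å at the transition state of the acetyl member.

A final look goes to the two carbons that part company. The pentafluorophenyl compound has C5 with a charge of -0.35 e at the transition state of the pentafluorophenyl member and C1 with a charge of 0.07 e. The dimethylcarbamoyl compound has C5 with a charge of -0.33 e at the transition state of the dimethylcarbamoyl member and C1 with a charge of 0.07 e. In the trimethylsilyl compound the calculation has C5 with a charge of -0.35 e at the transition state of the trimethylsilyl member and C1 with a charge of 0.06 e. The acetyl compound carries C5 with a charge of -0.33 e at the transition state of the acetyl member and C1 with a charge of 0.07 e.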